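Here is the step as drawn, with labels on the reacting atoms: `COC(=O)C[C:7]#[N+:5][CH-:9]/[CH:3]=[N:1]/C>>COC(=O)C[c:7]1[n:1](C)[cH:3][cH:9][n:5]1`. The step drawn here, read from left to right, is a ring closure of a C-imidoyl nitrile ylide to an imidazole.

Which bonds have to be made and broken? You make one new bond, C7-N1, and it closes the ring. Which links are gone? Every pair of atoms bonded on the left is still bonded on the right, and what you have to follow is how the drawn bonds between them change. C7-N5 is a triple bond on the left and a double bond on the right. C3-N1 drops to a single bond. C9-C3 rises to a double bond.

What is the molecule on the left? It is an open chain running from C7 through N5, C9 and C3 to N1. N5 bears a formal positive charge, and its neighbour C9 bears a formal negative charge. What is the molecule on the right? It is a neutral imidazole, a five-membered ring with two nitrogen atoms, and you will find no formal charges anywhere in it.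

And what sits at the two atoms that join? C7 bears a methylene group, which leads on to the methyl ester group. N1 bears a methyl group.

The class is one in which one molecule becomes another; both reaction energies are taken between the reactant and the product, each at its lowest located minimum, the reactant side's energy being taken off the product side's; energies, geometries and harmonic frequencies alike come from B3LYP-D3(BJ)/def2-SVP, gas phase. For this step the calculation gives a reaction energy of -61.3 kcal/mol in electronic energy and of -58.3 kcal/mol with zero-point energy: its correction is +3.0 kcal/mol. With the count of molecules unchanged no vibration is won from free motion or lost to it; each vibration holds zero-point energy even at absolute zero, and the correction comes from how stiff the vibrations are on either side. Across all classes, over 17,607 computed steps in which one molecule becomes another (none larger than 26 non-hydrogen atoms), the median correction is 0.0 kcal/mol, four in five from -0.9 kcal/mol to +1.9 kcal/mol; where no class is known, the rule by the count of molecules adds nothing to the electronic reaction energy; keep a margin of 1.9 kcal/mol. In this class by itself 77 steps are counted: a median correction of +3.0 kcal/mol, with four in five from +2.7 kcal/mol to +3.3 kcal/mol; this step lies inside that range. For a further step of the class: add 3.0 kcal/mol to its electronic reaction energy to obtain the one with zero-point energy; margin 0.3 kcal/mol, that range's farthest reach from its median, which covers at least four in five of the counted steps; the two margins come from how far the corrections scatter; the error of the level itself is in neither. On this step the rule by the count of molecules adds nothing: -61.3 kcal/mol against -58.3 kcal/mol computed, 3.0 kcal/mol apart, outside the count's margin of 1.9 kcal/mol. With the class's median, -61.3 kcal/mol plus 3.0 kcal/mol, the estimate for this step, -58.3 kcal/mol, meets the computed value to the tenth; on this step the class's rule is the closer of the two. B3LYP-D3(BJ)/def2-SVP puts this step's electronic reaction energy too high: on the same geometries ωB97M-V/def2-TZVP gives -68.4 kcal/mol.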